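The case under discussion is the four-membered ring of `COC[C@:9]1(C)[CH2:6][C:2](=O)[O:8]1`. C9 carries a methyl group and a methoxymethyl group and is bonded to the ring oxygen O8. The neighbouring ring atom C6 is a methylene carbon, and C2, which stands between C6 and O8, bears the carbonyl oxygen. The products as drawn are `[CH2:6]=[C:9](C)COC` and `O=[C:2]=[O:8]`. Two ring bonds must break, C6-C2 and C9-O8. C6-C9 rises to a double bond in the alkene, and O8-C2 rises to a double bond in carbon dioxide. The methyl and methoxymethyl groups remain on C9 throughout.

Three questions are open. How high is the saddle point of this step? What is the energy balance between the two sides? And how far do these numbers differ from one level of theory to another?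

The saddle point and the minima on both sides were optimised at B3LYP-D3(BJ)/def2-SVP, and every other level discussed here is a single point on those geometries. The level is B3LYP-D3(BJ)/def2-SVP in the gas phase and the energies are given in electronic energy, unless something else is named; a barrier is counted from the reactant at its lowest located minimum. For this step the calculation gives a barrier of 33.8 kcal/mol in electronic energy above the reactant at its lowest located minimum at B3LYP-D3(BJ)/def2-SVP in the gas phase. The balance of the step is a -5.0 kcal/mol reaction energy in electronic energy between the separate, relaxed molecules of the two sides at B3LYP-D3(BJ)/def2-SVP in the gas phase.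

Five other levels remain to be taken up. The first of them keeps the basis set of the geometries. Here the step has a barrier of 34.6 kcal/mol in electronic energy above the reactant at its lowest located minimum at B3LYP/def2-SVP//B3LYP-D3(BJ)/def2-SVP in the gas phase. The same level yields a -9.6 kcal/mol reaction energy in electronic energy between the separate, relaxed molecules of the two sides at B3LYP/def2-SVP//B3LYP-D3(BJ)/def2-SVP in the gas phase. In electronic energy in the gas phase, the change from B3LYP-D3(BJ)/def2-SVP to B3LYP/def2-SVP//B3LYP-D3(BJ)/def2-SVP moves the barrier, counted from the reactant at its lowest located minimum, by 0.9 kcal/mol, which counts as about the same.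

The next level changes the basis set of the level used for the geometries. The step now comes with a barrier of 30.7 kcal/mol in electronic energy above the reactant at its lowest located minimum at B3LYP-D3(BJ)/def2-TZVP//B3LYP-D3(BJ)/def2-SVP in the gas phase. Its balance stands at a -11.3 kcal/mol reaction energy in electronic energy between the separate, relaxed molecules of the two sides at B3LYP-D3(BJ)/def2-TZVP//B3LYP-D3(BJ)/def2-SVP in the gas phase. In electronic energy in the gas phase, the change from B3LYP-D3(BJ)/def2-SVP to B3LYP-D3(BJ)/def2-TZVP//B3LYP-D3(BJ)/def2-SVP lowers the barrier, counted from the reactant at its lowest located minimum, by 3.0 kcal/mol.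

A second functional enters after that, on the original basis set. The computed step has a barrier of 38.4 kcal/mol in electronic energy above the reactant at its lowest located minimum at PBE0-D3(BJ)/def2-SVP//B3LYP-D3(BJ)/def2-SVP in the gas phase. Its balance is a 1.5 kcal/mol reaction energy in electronic energy between the separate, relaxed molecules of the two sides at PBE0-D3(BJ)/def2-SVP//B3LYP-D3(BJ)/def2-SVP in the gas phase. In electronic energy in the gas phase, the change from B3LYP-D3(BJ)/def2-SVP to PBE0-D3(BJ)/def2-SVP//B3LYP-D3(BJ)/def2-SVP raises the barrier, counted from the reactant at its lowest located minimum, by 4.7 kcal/mol.

That functional then appears with the other basis set. This single point yields a barrier of 36.1 kcal/mol in electronic energy above the reactant at its lowest located minimum at PBE0-D3(BJ)/def2-TZVP//B3LYP-D3(BJ)/def2-SVP in the gas phase. For the two sides it yields a -3.3 kcal/mol reaction energy in electronic energy between the separate, relaxed molecules of the two sides at PBE0-D3(BJ)/def2-TZVP//B3LYP-D3(BJ)/def2-SVP in the gas phase. In electronic energy in the gas phase, the change from B3LYP-D3(BJ)/def2-SVP to PBE0-D3(BJ)/def2-TZVP//B3LYP-D3(BJ)/def2-SVP raises the barrier, counted from the reactant at its lowest located minimum, by 2.3 kcal/mol.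

The last level brings in a third functional, again with the other basis set. The step is assigned a barrier of 39.3 kcal/mol in electronic energy above the reactant at its lowest located minimum at M06-2X/def2-TZVP//B3LYP-D3(BJ)/def2-SVP in the gas phase. Its balance comes to a -6.5 kcal/mol reaction energy in electronic energy between the separate, relaxed molecules of the two sides at M06-2X/def2-TZVP//B3LYP-D3(BJ)/def2-SVP in the gas phase. In electronic energy in the gas phase, the change from B3LYP-D3(BJ)/def2-SVP to M06-2X/def2-TZVP//B3LYP-D3(BJ)/def2-SVP raises the barrier, counted from the reactant at its lowest located minimum, by 5.5 kcal/mol.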